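Read from the left of `C=C/[CH:2]=[C:6](c1cccc(Cl)c1)\[CH:4]=[CH:1]/[CH3:8]>>C=C[CH2:2]/[C:6](c1cccc(Cl)c1)=[CH:4]\[CH:1]=[CH2:8]`, a vinyl group sits on C2, a phenyl ring with a chlorine atom at its meta position sits on C6, and a methyl group sits on C1, its carbon being C8 and H8 one of its three hydrogens. The step drawn here, read from left to right, is a [1,5]-sigmatropic hydrogen shift. The reactant is an open-chain triene carrying that aryl ring: its three carbon-carbon double bonds are the one of the vinyl group, C6-C2 and C1-C4, each separated from the next by one single bond. C2 bears one hydrogen in addition to the vinyl group, C6 bears the aryl ring and no hydrogen, and C4 and C1 bear one hydrogen each. The chain C8, C1, C4, C6, C2 joins the carbon that holds H8 in the reactant to the carbon that holds it in the product, with five carbons counted from end to end. H8-C8 breaks and H8-C2 forms, so one bond to hydrogen is lost and one is made at the two ends of this stretch. In the same step, C8-C1 rises to a double bond and C4-C6 rises to a double bond, while C1-C4 drops to a single bond and C6-C2 drops to a single bond. The vinyl group and the aryl ring keep their places on C2 and C6, and the carbon-chlorine bond is untouched. New in the product is a conjugated diene, running from C6 to a methylene end at C8, with the aryl ring on its C6 terminus; C2 is now a saturated carbon with two hydrogens, the former H8 among them, and it stands between that diene and the vinyl group.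

B3LYP-D3(BJ)/def2-SVP, gas phase, for energies, geometries and harmonic frequencies alike; in this class one molecule passes through the saddle point, and both barriers count from the reactant at its lowest located minimum. Zero-point energy is what a molecule's vibrations keep at absolute zero; a barrier takes in its change from starting point to saddle point. 37.7 kcal/mol in electronic energy, 34.7 kcal/mol with zero-point energy: a correction of -3.0 kcal/mol. 610 reactions of the class are counted: their median correction is -3.0 kcal/mol, and four of five run from -3.5 kcal/mol to -2.4 kcal/mol. Among these reactions a correction of -3.0 kcal/mol brought the electronic barrier to the one with zero-point energy, within a margin of 0.6 kcal/mol, in at least four cases in five. 37.7 kcal/mol less 3.0 kcal/mol leaves 34.7 kcal/mol; computed: 34.7 kcal/mol; the gap, 0.0 kcal/mol, lies inside the margin.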